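How high is the barrier of this step, and how much does that number depend on the level of theory?

Let us begin with the drawing, because the groups on the reacting atoms come first: `CC/[CH:4]=[N+:3](/C)[O-:7].FC(F)(F)[CH:6]=[CH2:5]>>CC[C@H:4]1[N:3](C)[O:7][CH2:5][C@@H:6]1C(F)(F)F`. On the left, C4 carries an ethyl group and a hydrogen and is double-bonded to N3. N3 carries a methyl group and the formal positive charge, and O7, bonded to N3, carries the formal negative charge. In the second molecule, C6 bears the trifluoromethyl group and C5 is a methylene end. Two bonds form, C4-C6 and O7-C5. C4-N3 drops to a single bond, and C6-C5 drops to a single bond.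

The step drawn here, read from left to right, is a 1,3-dipolar cycloaddition of a nitrone to an alkene.

The saddle point and the minima on both sides were optimised at B3LYP-D3(BJ)/def2-SVP, and at the saddle point the reacting atoms form a ring of five atoms in an endo shape. Every other level here is a single point on those geometries. That leaves three questions. How high is the barrier on these structures? What does each of the other levels give? How far does each one stand from the geometry's own level?

Unless something else is named, an energy here is an electronic energy at B3LYP-D3(BJ)/def2-SVP in the gas phase and a barrier is counted from the separated molecules. For this step the calculation finds a barrier of 4.3 kcal/mol above the separated molecules, in electronic energy at B3LYP-D3(BJ)/def2-SVP in the gas phase. The first single point comes to a barrier of 3.9 kcal/mol above the separated molecules, in electronic energy at B3LYP-D3(BJ)/6-31G(d)//B3LYP-D3(BJ)/def2-SVP in the gas phase. Next stands a barrier of 8.3 kcal/mol above the separated molecules, in electronic energy at M06-2X/6-311+G(d,p)//B3LYP-D3(BJ)/def2-SVP in the gas phase. The other basis set of that pair comes out at a barrier of 11.0 kcal/mol above the separated molecules, in electronic energy at M06-2X/def2-TZVP//B3LYP-D3(BJ)/def2-SVP in the gas phase. The last pair opens with a barrier of 10.0 kcal/mol above the separated molecules, in electronic energy at ωB97X-D/6-311+G(d,p)//B3LYP-D3(BJ)/def2-SVP in the gas phase. It closes with a barrier of 12.3 kcal/mol above the separated molecules, in electronic energy at ωB97X-D/def2-TZVP//B3LYP-D3(BJ)/def2-SVP in the gas phase.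

And the whole step, from the two molecules to the product? Taking the levels in the same order, we start with a reaction energy of -32.4 kcal/mol between the separate, relaxed molecules of the two sides, in electronic energy at B3LYP-D3(BJ)/def2-SVP in the gas phase. Then comes a reaction energy of -34.0 kcal/mol between the separate, relaxed molecules of the two sides, in electronic energy at B3LYP-D3(BJ)/6-31G(d)//B3LYP-D3(BJ)/def2-SVP in the gas phase. The third entry is a reaction energy of -35.8 kcal/mol between the separate, relaxed molecules of the two sides, in electronic energy at M06-2X/6-311+G(d,p)//B3LYP-D3(BJ)/def2-SVP in the gas phase. The fourth is a reaction energy of -33.6 kcal/mol between the separate, relaxed molecules of the two sides, in electronic energy at M06-2X/def2-TZVP//B3LYP-D3(BJ)/def2-SVP in the gas phase. The fifth is a reaction energy of -33.4 kcal/mol between the separate, relaxed molecules of the two sides, in electronic energy at ωB97X-D/6-311+G(d,p)//B3LYP-D3(BJ)/def2-SVP in the gas phase. The sixth is a reaction energy of -31.9 kcal/mol between the separate, relaxed molecules of the two sides, in electronic energy at ωB97X-D/def2-TZVP//B3LYP-D3(BJ)/def2-SVP in the gas phase.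

Now for the barrier shifts, level by level. To start, set against B3LYP-D3(BJ)/def2-SVP, B3LYP-D3(BJ)/6-31G(d)//B3LYP-D3(BJ)/def2-SVP moves the barrier, counted from the separated molecules, by 0.4 kcal/mol: the two values count as about the same; both barriers are in electronic energy in the gas phase. For the second pair, set against B3LYP-D3(BJ)/def2-SVP, M06-2X/6-311+G(d,p)//B3LYP-D3(BJ)/def2-SVP raises the barrier, counted from the separated molecules, by 4.0 kcal/mol; both barriers are in electronic energy in the gas phase. With its other basis set, set against B3LYP-D3(BJ)/def2-SVP, M06-2X/def2-TZVP//B3LYP-D3(BJ)/def2-SVP raises the barrier, counted from the separated molecules, by 6.7 kcal/mol; both barriers are in electronic energy in the gas phase. For the last pair, set against B3LYP-D3(BJ)/def2-SVP, ωB97X-D/6-311+G(d,p)//B3LYP-D3(BJ)/def2-SVP raises the barrier, counted from the separated molecules, by 5.7 kcal/mol; both barriers are in electronic energy in the gas phase. And to close, set against B3LYP-D3(BJ)/def2-SVP, ωB97X-D/def2-TZVP//B3LYP-D3(BJ)/def2-SVP raises the barrier, counted from the separated molecules, by 8.0 kcal/mol; both barriers are in electronic energy in the gas phase.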